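How far can the median of a class stand in for one of its members? The question has to be put to a single case, and the case has to be read before a number is brought in.

The reactant is `Cc1cnco1`, with labels `Cc1oc[n:6][cH:5]1`. As drawn it is a ring of five atoms that holds one oxygen and one nitrogen and carries a methyl group on the carbon next to the oxygen. C5 is a ring carbon, it bears H5, and its ring neighbour is the nitrogen N6, which has no hydrogen of its own. The product is `Cc1[o+]c[nH:6][c-:5]1`. What has changed between the two drawings? The former H5 now stands on N6, C5 is written with a negative formal charge, and the ring oxygen with a positive one. The ring itself is kept. The whole change reads `Cc1oc[n:6][cH:5]1>>Cc1[o+]c[nH:6][c-:5]1`. The bond C5-H5 breaks. The bond N6-H5 forms. C5 and N6 are direct neighbours, so the hydrogen moves from one atom to the next, and the reacting atoms form a ring of three atoms at the transition state.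

What must be fixed before an energy can be named? A convention: what follows is electronic energy at ωB97M-V/def2-TZVP on geometries from B3LYP-D3(BJ)/def2-SVP in the gas phase wherever nothing else is named, with each barrier counted from the minimum at the reactant end of the path. How high does the hydrogen have to go on its way from C5 to N6? For this reaction the calculation finds a barrier of 91.0 kcal/mol in electronic energy above the minimum at the reactant end of the path at ωB97M-V/def2-TZVP//B3LYP-D3(BJ)/def2-SVP in the gas phase. And where does the product with its two formal charges lie? The two ends of the path are separated by a reaction energy of 48.5 kcal/mol in electronic energy between the minima at the two ends of the path at ωB97M-V/def2-TZVP//B3LYP-D3(BJ)/def2-SVP in the gas phase. As for the place of the top along the path, the saddle point is central.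

Now the class. What makes it a class, and over what is it counted? The class is defined by the bonds that form and break (N6-H5 forms, and C5-H5 breaks), by one reactant molecule and by the data set of Grambow, Pattanaik and Green, computed anew at B3LYP-D3(BJ)/def2-SVP; nothing else is shared by rule. The numbers of the class are counted over 52 of the reactions of this class from the data set of Grambow, Pattanaik and Green that we have computed anew, drawn by lot, each with a path of our own that joins its two ends.

What does the class offer as an anchor? It offers a median barrier of the class of 75.6 kcal/mol in electronic energy above the minimum at the reactant end of the path, and beside it a median reaction energy of the class of 49.7 kcal/mol in electronic energy. What does the card say for this reaction when this reaction is taken out of the count? Here the class card's estimate of 75.5 kcal/mol for the barrier in electronic energy above the minimum at the reactant end of the path at ωB97M-V/def2-TZVP//B3LYP-D3(BJ)/def2-SVP in the gas phase, made without this reaction, came out 15.5 kcal/mol too low. How does such an estimate do over the counted reactions? The count gives a mean absolute error of 7.1 kcal/mol for the card's own estimate of the barrier in electronic energy (the median of the other members), each member left out in turn.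

The lengths remain, and they are a separate question from the energy. Where do the two bonds stand at the saddle points of the class? For the new bond the card has a median N6-H5 length of 1.18 Å at the transition states of the class and a 90th-percentile N6-H5 length of 1.27 Å. For the bond that is given up it has a 10th-percentile C5-H5 length of 1.35 Å and a 90th-percentile C5-H5 length of 1.60 Å. What does the card make of this reaction's own two distances? For the nitrogen side, the class card's estimate of 1.19 Å for N6-H5 at the transition state, made without this reaction, came out 0.03 Å too long. For the carbon side, the class card's estimate of 1.39 Å for C5-H5 at the transition state, made without this reaction, came out exactly right. The optimised saddle point of this reaction itself has 1.16 Å for N6-H5 and 1.39 Å for C5-H5 at the transition state.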